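Which bonds have to be made and broken in `[BH3-:4][NH3+:3].COC[N:9]=[C:6](C)C>>[BH2:4][NH2:3].COC[NH:9][CH:6](C)C`, and what barrier does the step carry? As drawn, from left to right, this step is a transfer of two hydrogens from an amine borane to an imine. H3-N9 and H4-C6 have to be made; H3-N3 and B4-H4 have to be broken, and C6-N9 drops to a single bond. In the amine borane, B4 and N3 are bonded to each other; B4 bears H4, two other hydrogens and a formal negative charge, while N3 bears H3, two other hydrogens and a formal positive charge. In the imine, N9 carries a methoxymethyl group and C6 carries two methyl groups. The new amine has the former H3 on N9 and the former H4 on C6. The other product has two hydrogens on B4 and two on N3, and neither atom carries a formal charge. Measured from the separated molecules, the two barriers share one level, B3LYP-D3(BJ)/def2-SVP in the gas phase, which also gave geometries and harmonic frequencies; in this class two molecules meet at the saddle point. Zero-point energy is what a molecule's vibrations keep at absolute zero; a barrier takes in its change from starting point to saddle point. -1.1 kcal/mol: that is the correction of this step, whose barrier is 3.1 kcal/mol in electronic energy and 2.0 kcal/mol with zero-point energy. -1.3 kcal/mol is the median correction over 78 of the class's steps, and -1.9 kcal/mol to -0.8 kcal/mol holds four in five of them; the step told here lies inside that range. An estimate for a further step of the class: its electronic barrier with 1.3 kcal/mol taken off, give or take 0.6 kcal/mol; at least four counted steps in five bear that out. The rule's answer for this step is 1.8 kcal/mol, the calculated barrier 2.0 kcal/mol; they part by 0.2 kcal/mol: inside the margin. With the geometries unchanged, a better level, ωB97M-V/def2-TZVP, gives this step an electronic barrier of 10.9 kcal/mol.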